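Which bonds, by their atom labels, have to be made and broken in `C/[N+:4]([CH2-:5])=[CH:3]/C.N#CC[CH:7]=[CH2:6]>>C[N:4]1[CH2:5][C@@H:7](CC#N)[CH2:6][C@@H:3]1C`?

The step drawn here, read from left to right, is a 1,3-dipolar cycloaddition of an azomethine ylide to an alkene.

C3-C6 forms and C5-C7 forms. C3-N4 drops to a single bond, and C6-C7 drops to a single bond. No atom leaves either molecule, and the two sides hold the same atoms.

What are you looking at on the left? The azomethine ylide is a chain of three heavy atoms, C3, N4 and C5. N4 carries the positive charge and a methyl group. C5 is a methylene end with the negative charge. C3 holds one hydrogen and a methyl group. Its partner is an alkene: C6 is the methylene end, and C7 holds one hydrogen and the cyanomethyl group.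

And on the right? You see one neutral molecule, a pyrrolidine, whose five-membered ring runs from N4 to C5, C7, C6 and C3 and back to N4. Neither N4 nor C5 bears a formal charge here. The methyl group on C3 and the cyanomethyl group on C7 stand on two ring carbons, and both of these carbons are drawn as stereocentres.

By reaction energy is meant the difference between the separate, relaxed molecules of the two sides; the comparison is of electronic energies in the gas phase; the two levels differ in how the energy is computed, not in the structures: the geometries are those of B3LYP-D3(BJ)/def2-SVP.

This step's reaction energy reads -68.6 kcal/mol at B3LYP-D3(BJ)/def2-SVP and -61.5 kcal/mol at B3LYP-D3(BJ)/def2-TZVP, a shift of +7.1 kcal/mol.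

Among the 449 steps counted for this class, the shift has a median of +6.7 kcal/mol, eight of ten from +5.9 kcal/mol to +8.0 kcal/mol; this step, one of those counted, lies inside that span.

As to a further step of the class, add 6.7 kcal/mol to its reaction energy at B3LYP-D3(BJ)/def2-SVP to estimate the one at B3LYP-D3(BJ)/def2-TZVP; 1.3 kcal/mol is the margin, as far as that span reaches from the median; that margin is on the change of level alone.

Worked on this step, -68.6 kcal/mol plus 6.7 kcal/mol makes -61.9 kcal/mol, against -61.5 kcal/mol at B3LYP-D3(BJ)/def2-TZVP, 0.4 kcal/mol away, inside the margin. On the same geometries the more reliable ωB97M-V/def2-TZVP gives this step a reaction energy of -73.2 kcal/mol.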